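I start at the reactant end of the path, with the ring still whole. The reaction as drawn is `O=[C:7]1[CH2:6][CH:4]=[C:8]1C(F)(F)F>>O=[C:7]=[C:8](C(F)(F)F)[CH:4]=[CH2:6]`.

I read the left side atom by atom. The reactant is a four-membered ring. C7 carries the carbonyl oxygen. C7 is also bonded to C6 and to C8. C6 is a methylene carbon with two hydrogens. C8 carries the trifluoromethyl group and has a double bond to C4. C4 has one hydrogen and is bonded to C6. That completes the ring.

Now the right side. I see an open chain and no ring. C7 has two double bonds, one to oxygen and one to C8. C8 keeps the trifluoromethyl group and has a single bond to C4. C4 has a double bond to C6. C6 is now a methylene end.

I write the list of changes. C7-C6 breaks. C7-C8 rises to a double bond. C4-C6 rises to a double bond. C8-C4 drops to a single bond. That is the whole list: one bond breaks and three change their order.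

As drawn, from left to right, this step is an electrocyclic ring opening of a cyclobutenone to a vinylketene.

What do I need to know now? How high is the pass between the two ends? Where on the path does the transition state lie? In how many stages do the bonds change? Which end of the path lies lower? I take these questions in turn.

I need my terms fixed. What follows is electronic energy at B3LYP-D3(BJ)/def2-SVP in the gas phase wherever nothing else is named, with each barrier counted from the minimum at the reactant end of the path. The charges are IAO charges and the bond orders are of Wiberg's kind, in the IAO basis.

I pick one bond as my ruler: C7-C6, the ring bond that breaks. I track its length and its bond order along the path. I begin partway up the climb. At 24% of the stretch of the path in which the bonds change the electronic energy at B3LYP-D3(BJ)/def2-SVP in the gas phase is 16.1 kcal/mol above the minimum at the reactant end of the path, with C7-C6 at 1.85 Å (bond order 0.75).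

Next I go to the top of the pass. How high is it? The path has a barrier in electronic energy above the minimum at the reactant end of the path at B3LYP-D3(BJ)/def2-SVP in the gas phase that comes to 25.0 kcal/mol. Beside that I place a barrier in electronic energy above the minimum at the reactant end of the path at ωB97M-V/def2-TZVP//B3LYP-D3(BJ)/def2-SVP in the gas phase that comes to 28.0 kcal/mol.

Where does the top sit? The transition state comes at 53% of the stretch of the path in which the bonds change. Judged by how far the bond changes have come, the transition state is central.

And my ruler, where does its change reach the middle? C7-C6 is half changed at 50% of the stretch of the path in which the bonds change.

Now the question of stages. Along the path the bonds change in one stage.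

Beyond the saddle point I check C7-C6 again. At 98% of the stretch of the path in which the bonds change the electronic energy at B3LYP-D3(BJ)/def2-SVP in the gas phase is 8.9 kcal/mol above the minimum at the reactant end of the path, with C7-C6 at 2.44 Å (bond order 0.10).

At 98% of that stretch the path is not yet at its end: the energy there lies 13.4 kcal/mol above the minimum at the product end of the path. The step as a whole has a reaction energy in electronic energy between the minima at the two ends of the path at B3LYP-D3(BJ)/def2-SVP in the gas phase that comes to -4.5 kcal/mol.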